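Which bonds change in the step `Fc1cccc([N+:5]([CH-:3][CH:2]=[CH2:9])=[CH2:1])c1>>Fc1cccc([N:5]2[CH:3]=[CH:2][CH2:9][CH2:1]2)c1`, and what barrier does the calculation give for it?

One bond has to be made, C1-C9, and three change their bond order: C3-C2, N5-C1 and C2-C9. The step drawn here, read from left to right, is a 1,5-electrocyclisation of a C-vinyl azomethine ylide.

The reactant holds an open chain of five atoms, C1, N5, C3, C2 and C9. It carries a formal positive charge on N5 and a formal negative charge on C3, so the molecule as a whole is neutral. N5 bears three groups: C1 by a double bond, C3 by a single bond, and a benzene ring with a fluorine atom meta to the nitrogen. The benzene ring is attached at N5 alone. C1 is a methylene end with two hydrogens. C3 carries one hydrogen and is joined by a single bond to C2. C2 carries one hydrogen and a double bond to C9, and C9 is another methylene end with two hydrogens. The two ends of the chain, C1 and C9, are therefore the atoms that have to be joined.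

C1-C9 forms and closes the chain. N5-C1 drops to a single bond, C2-C9 drops to a single bond, and C3-C2 rises to a double bond. No hydrogen changes place. What is new in the product is a five-membered ring of N5, C1, C9, C2 and C3. C1 and C9 are now ring methylene groups, C3 and C2 bear one hydrogen each, and N5 bears three single bonds. The product is neutral at every atom.

Barriers from the reactant at its lowest located minimum, in electronic energy, in the gas phase, on geometries optimised at B3LYP-D3(BJ)/def2-SVP. This step's barrier is 8.7 kcal/mol at B3LYP-D3(BJ)/def2-SVP and 9.2 kcal/mol at B3LYP-D3(BJ)/def2-TZVP: it moves by +0.5 kcal/mol. For that change the class's median is +0.5 kcal/mol over 93 steps computed alike; eight of ten lie between +0.3 kcal/mol and +1.0 kcal/mol; this step lies inside that span. Between B3LYP-D3(BJ)/def2-SVP and B3LYP-D3(BJ)/def2-TZVP the class's median move is small, +0.5 kcal/mol: on a next step of this class computed alike it is the allowance that counts: 0.5 kcal/mol around the barrier at B3LYP-D3(BJ)/def2-SVP with the median added, as in eight of ten or more of these steps. For this step the sum is 9.2 kcal/mol and the barrier at B3LYP-D3(BJ)/def2-TZVP 9.2 kcal/mol: 0.0 kcal/mol apart, within the allowance; without the median added the miss is 0.5 kcal/mol; this step is itself among the 93 steps counted.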